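How high is the barrier of the step `CC(=O)OC[C:5]#[N+:8][CH-:6]/[CH:1]=[N:4]/C>>CC(=O)OC[c:5]1[n:4](C)[cH:1][cH:6][n:8]1`, and on what does that number depend?

One bond has to be made, C5-N4, and no bond is drawn as broken. The reacting chain runs C5, N8, C6, C1, N4, with the methyl group on N4 and the methylene carrying the ester group on C5. C5-N8 is drawn triple in the reactant and double in the product. C1-N4 drops to a single bond. C6-C1 rises to a double bond. The formal charges, plus on N8 and minus on C6, are gone in the product, which holds a five-membered ring. The ester group is drawn alike on both sides. As drawn, from left to right, this step is a ring closure of a C-imidoyl nitrile ylide to an imidazole.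

Three questions stand open. How high is the saddle point? From which minimum is that height counted? How far does the number move when the level changes and the structures stay?

What follows is electronic energy at ωB97M-V/def2-TZVP on geometries from B3LYP-D3(BJ)/def2-SVP in the gas phase, with each barrier counted from the reactant at its lowest located minimum, wherever nothing else is named. Counted in this way, the ring closure has a barrier of 3.9 kcal/mol in electronic energy above the reactant at its lowest located minimum at ωB97M-V/def2-TZVP//B3LYP-D3(BJ)/def2-SVP in the gas phase.

The reactant here is one molecule, and the count has a second starting point to offer: the minimum at the reactant end of the path, a structure of its own. From that minimum, the same saddle point stands at a barrier of 0.8 kcal/mol in electronic energy above the minimum at the reactant end of the path at ωB97M-V/def2-TZVP//B3LYP-D3(BJ)/def2-SVP in the gas phase. Both numbers belong to one saddle point, and both are correct; they differ in their zero.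

The next thing to vary is the level. Keeping the structures of the saddle point and of the minima on both sides as B3LYP-D3(BJ)/def2-SVP gave them, the barrier in electronic energy above the reactant at its lowest located minimum in the gas phase is 3.3 kcal/mol at B3LYP-D3(BJ)/def2-SVP, 5.0 kcal/mol at B3LYP-D3(BJ)/def2-TZVP, 6.0 kcal/mol at M06-2X/def2-TZVP, 5.0 kcal/mol at PBE0-D3(BJ)/def2-TZVP and 3.9 kcal/mol at ωB97M-V/def2-TZVP. Each of these can also be set against the level that produced the geometries. Taken one at a time, in electronic energy in the gas phase, the change from B3LYP-D3(BJ)/def2-SVP to B3LYP-D3(BJ)/def2-TZVP//B3LYP-D3(BJ)/def2-SVP raises the barrier, counted from the reactant at its lowest located minimum, by 1.7 kcal/mol. Next, in electronic energy in the gas phase, the change from B3LYP-D3(BJ)/def2-SVP to M06-2X/def2-TZVP//B3LYP-D3(BJ)/def2-SVP raises the barrier, counted from the reactant at its lowest located minimum, by 2.7 kcal/mol. In the third comparison, in electronic energy in the gas phase, the change from B3LYP-D3(BJ)/def2-SVP to PBE0-D3(BJ)/def2-TZVP//B3LYP-D3(BJ)/def2-SVP raises the barrier, counted from the reactant at its lowest located minimum, by 1.7 kcal/mol.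

What remains is where the step leads: from the open chain with its formal charges to the neutral ring.

The closure shows a -60.8 kcal/mol reaction energy in electronic energy between the minima at the two ends of the path at B3LYP-D3(BJ)/def2-SVP in the gas phase.

The step has a -67.0 kcal/mol reaction energy in electronic energy between the minima at the two ends of the path at ωB97M-V/def2-TZVP//B3LYP-D3(BJ)/def2-SVP in the gas phase.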